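Seeing `CC/[CH:3]=[N+:4](\C)[CH2-:8].C[C:5](CO)=[CH2:9]>>CC[C@@H:3]1[N:4](C)[CH2:8][C@@:5](C)(CO)[CH2:9]1`, the forecaster reasoned that the three-atom unit C3, N4, C8 carried no stabilising group at either end. As drawn, from left to right, this step is a 1,3-dipolar cycloaddition of an azomethine ylide to an alkene. Partner A is `[CH2-:8]/[N+:4](C)=[CH:3]/CC`, which bears C3, N4 and C8, and partner B is `[CH2:9]=[C:5](C)CO`, which bears C5 and C9. The drawing puts a formal positive charge on N4 and a formal negative charge on C8. N4 also bears a methyl group, C3 bears an ethyl group, and C5 bears a methyl and a hydroxymethyl group. Two bonds form, C3-C9 and C8-C5, and a five-membered ring closes. The C3-N4 double bond drops to a single bond, and so does C9-C5.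

To the forecaster, the highest occupied orbital of partner A would lie high, and electrons would flow from it into partner B. The methyl and hydroxymethyl groups should neither withdraw electrons nor polarise the alkene strongly, so the electronic drive should be modest. The forecaster concluded that partner A and the substituents brought into the forming ring would set the barrier. That barrier should lie somewhat above the one for a bare ylide and a bare alkene. The forecaster expected the two new contacts to differ in length. C8-C5 should be the longer contact, since it joins the unsubstituted end C8 to C5, the carbon that becomes quaternary. C3-C9 should be the shorter contact, since the terminal carbon C9 would have a more open approach to C3. The forecaster argued that a strongly exothermic ring closure would place the saddle point early.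

The calculation locates a saddle point with a single imaginary frequency of 194i cm-1. Turning to energies, unless something else is named, an energy here is an electronic energy at ωB97M-V/def2-TZVP on geometries from B3LYP-D3(BJ)/def2-SVP in the gas phase and a barrier is counted from the separated molecules. Once bound, the partners face a barrier of 2.4 kcal/mol at ωB97M-V/def2-TZVP//B3LYP-D3(BJ)/def2-SVP in the gas phase, in electronic energy, above the complex of the two partners. The calculation assigns the saddle point a barrier of -2.8 kcal/mol at ωB97M-V/def2-TZVP//B3LYP-D3(BJ)/def2-SVP in the gas phase, in electronic energy, above the separated molecules. The blind forecast of 13.0 kcal/mol for the barrier in electronic energy above the separated molecules at ωB97M-V/def2-TZVP//B3LYP-D3(BJ)/def2-SVP in the gas phase proved 15.8 kcal/mol too high. The minus sign means that the saddle point lies below the separated molecules, which first bind to a complex 5.2 kcal/mol below them.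

The optimised saddle point has a C3-C9 distance of 2.56 Å at the transition state. The forecast of 2.20 Å for C3-C9 proved 0.36 Å too short. The second new contact comes out as a C8-C5 distance of 2.54 Å. The forecast of 2.38 Å for C8-C5 proved 0.16 Å too short. The finished ring has a C3-C9 distance of 1.55 Å at the product end of the path and a C8-C5 distance of 1.57 Å.

Reshaping the first molecule takes 3.8 kcal/mol of electronic energy to distort partner A into its transition-state shape at B3LYP-D3(BJ)/def2-SVP in the gas phase. The alkene needs 4.6 kcal/mol of electronic energy to distort partner B into its transition-state shape at B3LYP-D3(BJ)/def2-SVP in the gas phase. Against these costs stands an electronic interaction energy of -13.4 kcal/mol between the two distorted partners at the transition state at B3LYP-D3(BJ)/def2-SVP in the gas phase.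

How far have the bonds come? Charges are IAO charges and bond orders are Wiberg bond orders in the IAO basis, at B3LYP-D3(BJ)/def2-SVP. The saddle point shows C3-C9 with a bond order of 0.20 at the transition state and C8-C5 with a bond order of 0.20. The bonds of the old framework stand at C3-N4 with a bond order of 1.35, C8-N4 with a bond order of 1.31 and C9-C5 with a bond order of 1.68. C3-C9 stands at 17% of its change in bond order, and C8-C5 stands at 18% of its change in bond order. The two new bonds show a synchronicity of 0.98 at the transition state. The blind forecast that the transition state would be early holds: the transition state is early.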